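I take the step as drawn: `C1[C@@H](CC[C@]([CH:4]=[CH2:1])(C)[C@@H]1C(COC(=O)c1cccnc1)=C)C(=C)C.c1c(ccc([C:5]#[N+:8][O-:9])c1)F>>n1cc(ccc1)C(=O)OCC([C@H]1[C@](CC[C@@H](C(=C)C)C1)(C)[C@H:4]1[CH2:1][C:5](=[N:8][O:9]1)c1ccc(F)cc1)=C`. In kind, the step is a cycloaddition of a nitrile oxide to a terminal alkene. The forecaster was given the drawings, the bonds that change, the method and the questions, and no number. The forecaster reasoned that both new bonds would form in one step, at unequal rates.

I read the labels before going on. C1 is the methylene end of the vinyl group, and C4 is its inner carbon. C4 is joined to a ring carbon that also bears a methyl group. C5 is the nitrile oxide carbon, joined to the fluorophenyl ring, and O9 is the oxygen end. C1-C5 is a new bond. C4-O9 is a new bond.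

The forecaster reasoned that C1 should bond to C5 first. It argued that C1 should be the open end of the alkene, with the larger orbital coefficient. The forecaster judged that the ring carbon beside C4 should hold O9 farther away. The forecaster assumed that the oxygen end of the nitrile oxide would be slower to bond as well. The forecaster expected C1-C5 to be the shorter of the two contacts at the saddle point, and it expected C4-O9 to be the longer.

I turn to the barrier as the forecaster pictured it. The forecaster reasoned that the two partners would gain from their contacts with the large substrate, the pyridine ester included. It expected some of that gain to be lost at the ordered transition state. It thought that the surroundings of C4 should add a further penalty. The forecaster concluded that these two costs would raise the barrier.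

Now I turn to the calculation. OrbMol v2 (a neural network potential) provided geometries and energies. The potential was fitted to ωB97M-V/def2-TZVPD. Geometries and energies both carry a correction from a small network trained on similar steps at the potential's target DFT level. Numbers mean gas-phase electronic energy, measured from the complex of the two partners.

I ask how high the step is. The calculation gives a 16.5 kcal/mol barrier. The blind guess of 17.0 kcal/mol for the barrier lay 0.5 kcal/mol too high. Next I want the energy of the whole step. The product side comes in with a -47.3 kcal/mol reaction energy, from start to end of the path. The start is one located arrangement of the partners, in one conformer, which need not be the lowest.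

Then I look inside the saddle point. Charges and Wiberg bond orders come from GFN2-xTB. I begin with the new contacts, which show a bond order of 0.25 for C1-C5 at the saddle and a bond order of 0.17 for C4-O9. The bonds inside the partners show a bond order of 1.70 for C1-C4, a bond order of 2.06 for C5-N8 and a bond order of 1.38 for N8-O9. I check where the charge goes. The substrate has given up electron density at the saddle point, and the fluorophenyl nitrile oxide has taken up electron density at the saddle point.

I want the finished bonds as a reference. The product has C1-C5 at 1.50 Å at the path's end and C4-O9 at 1.45 Å at the end of the path.

Now I go to the distances at the saddle point. The carbon-carbon contact stands with C1-C5 of length 2.19 Å in the transition state. The forecast of 2.22 Å for C1-C5 proved 0.03 Å too long. That leaves the carbon-oxygen contact, with C4-O9 at 2.33 Å at the saddle point. The guess of 2.38 Å for C4-O9 turned out 0.05 Å too long.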